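`O=c1o[c:7](C(F)(F)F)[cH:8][cH:3][cH:9]1.CS[C:1]#[CH:5]`

Two bonds have to be made, C9-C1 and C7-C5, and none has to be broken outright, in the step drawn as `O=c1o[c:7](C(F)(F)F)[cH:8][cH:3][cH:9]1.CS[C:1]#[CH:5]>>CS[C:1]1=[CH:5][C@@:7]2(C(F)(F)F)OC(=O)[C@@H:9]1[CH:3]=[CH:8]2`. The step drawn here, read from left to right, is a Diels-Alder reaction of a 2-pyrone with an alkyne. The pyrone `O=c1[cH:9][cH:3][cH:8][c:7](C(F)(F)F)o1` is a six-membered ring of five carbons and one oxygen, with a carbonyl carbon bonded to that oxygen. C7 stands on the other side of the ring oxygen and carries the trifluoromethyl group. C9 is bonded to the carbonyl carbon and carries a hydrogen. C8 and C3 lie between C7 and C9, each with its own hydrogen. The alkyne `[CH:5]#[C:1]SC` has two carbons: C1 carries the methylthio group through sulfur, and C5 is the terminal carbon with a hydrogen. Written with alternating bonds, the pyrone has double bonds at C8-C7 and C9-C3 and a single bond at C3-C8. The product `CS[C:1]1=[CH:5][C@:7]2(C(F)(F)F)[CH:8]=[CH:3][C@H:9]1C(=O)O2` is a bridged bicyclic lactone, in which C8-C7 and C9-C3 are single, C3-C8 is double, and C1-C5, triple in the alkyne, is a double bond. C7 and C9 are its bridgeheads, linked by three two-atom bridges: C5 and C1, C8 and C3, and the ring oxygen and the carbonyl carbon. C7 has four neighbours: the trifluoromethyl carbon, the ring oxygen, C8 and C5. C9 has its hydrogen, the carbonyl carbon, C3 and C1. Both levels are run on one set of geometries, from B3LYP-D3(BJ)/def2-SVP; reaction energies are differences between the separate, relaxed molecules of the two sides; electronic energies in the gas phase are used throughout. The reaction energy of this step is -40.3 kcal/mol at M06-2X/def2-TZVP, -44.8 kcal/mol at ωB97M-V/def2-TZVP; that is a shift of -4.5 kcal/mol. Among the 389 steps counted for this class, the median shift is -4.9 kcal/mol and eight of ten fall between -5.9 kcal/mol and -4.3 kcal/mol; among those counted, this step lies inside that span. On a further step of the class, take 4.9 kcal/mol off its reaction energy at M06-2X/def2-TZVP to estimate the one at ωB97M-V/def2-TZVP, usually to within 1.0 kcal/mol, as far as that span reaches from the median; it is the shift's spread that the margin measures: how near either level comes to the true value is another matter. Worked on this step, -40.3 kcal/mol less 4.9 kcal/mol makes -45.2 kcal/mol; at ωB97M-V/def2-TZVP the calculation gives -44.8 kcal/mol, 0.4 kcal/mol away, inside the margin.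

How often such an estimate holds was counted on some computed cases of the class; for further cases it may hold less often.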